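What sits on or next to the reacting atoms in `COC(=O)O[C:8](=[CH2:6])[CH-:4][N+:5]#[C:3]C>>COC(=O)O[C:8]1=[CH:4][N:5]=[C:3](C)[CH2:6]1`? C3, one end of the bond to come, carries a methyl group and is triply bonded to N5. C6, the other end, is a terminal methylene carbon, doubly bonded to C8. That same C8 carries a methyl carbonate group through oxygen and is singly bonded to C4, which holds one hydrogen.

As drawn, from left to right, this step is a 1,5-electrocyclisation of a C-vinyl nitrile ylide.

What is each molecule? The reactant is an open chain running from C6 through C8, C4 and N5 to C3, with a positive formal charge on N5 and a negative one on C4. The product is a single ring of five atoms, four of carbon and one of nitrogen, and it bears no formal charge.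

Which bond is new on the product side? C3-C6 forms, and it joins the two ends of the chain.

Which bonds are gone? None is lost outright as drawn. The triple bond C3-N5 becomes a double bond, C8-C6 drops to a single bond, and C4-C8 rises to a double bond.

Where does that leave the groups? The methyl carbonate group stands on a carbon of the new carbon-carbon double bond and the methyl group on a carbon of the carbon-nitrogen double bond, with C6 between those two carbons as the ring's methylene.

Everything here is at B3LYP-D3(BJ)/def2-SVP in the gas phase, the geometries and harmonic frequencies too; the class is one in which one molecule becomes another; each reaction energy is the difference between the reactant and the product, each at its lowest located minimum: what the product side has, less what the reactant side has; each species counts as an ideal gas at 1 atm, 298.15 K. A correction of +3.9 kcal/mol leads from this step's reaction energy of -39.9 kcal/mol in electronic energy to -36.0 kcal/mol in free energy. This correction is made of +1.4 kcal/mol in zero-point energy and thermal enthalpy and +2.5 kcal/mol in the entropy term. Over all 14,077 computed steps in which one molecule becomes another, whatever their class, none larger than 26 non-hydrogen atoms, the middle one of the corrections is 0.0 kcal/mol; four in five stay between -1.7 kcal/mol and +2.8 kcal/mol; for a step whose class is not counted, that gives: the electronic reaction energy as it stands, margin 2.8 kcal/mol. +3.4 kcal/mol is the median correction of 99 counted steps of this one class; four in five of them lie from +2.6 kcal/mol to +4.0 kcal/mol; the step told here stands inside that range. The class's rule gives a further step's reaction energy in free energy as its electronic reaction energy plus 3.4 kcal/mol, give or take 0.8 kcal/mol, as far as that range reaches from the median; what the margin covers is the correction's spread, not the error of a reaction energy. This step by the coarser rule: -39.9 kcal/mol unchanged, against -36.0 kcal/mol from the calculation, a gap of 3.9 kcal/mol, outside that rule's margin of 2.8 kcal/mol. Worked with the class's median, -39.9 kcal/mol plus 3.4 kcal/mol comes to -36.5 kcal/mol, 0.5 kcal/mol from the computed -36.0 kcal/mol, inside the class's margin of 0.8 kcal/mol; here the class's rule comes nearer. With the geometries unchanged, a better level, ωB97M-V/def2-TZVP, gives this step an electronic reaction energy of -47.9 kcal/mol.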